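Let us begin with what the forecaster has in front of it: the structures, the bonds that change, the level, the medium and the question asked. It sees none of the calculation's numbers. We write the step on the board, and we take it slowly: `Br[C:9](=[CH2:4])[CH:1]=[O:2].CC(C)O[CH:3]=[C:5](C)C>>CC(C)O[C@@H:3]1[O:2][CH:1]=[C:9](Br)[CH2:4][C:5]1(C)C`.

The step drawn here, read from left to right, is a hetero-Diels-Alder reaction of a heterodiene with an alkene. Partner A is `[CH2:4]=[C:9](Br)[CH:1]=[O:2]`, which bears C1, O2, C4 and C9, and partner B is `C[C:5](C)=[CH:3]OC(C)C`, which bears C3 and C5.

Reading the drawing, we see that C4 is the methylene end of partner A, that C9 bears the bromine, and that C1 carries the oxygen O2 and one hydrogen. In partner B, C3 bears the isopropoxy group and C5 bears two methyl groups. Two bonds form, C4-C5 and O2-C3, and the product ring has six atoms, which run O2, C1, C9, C4, C5, C3 around it. Within that ring C4-C9 drops to a single bond, C1-O2 drops to a single bond, C5-C3 drops to a single bond and C9-C1 rises to a double bond.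

Now the forecaster's reasoning. The forecaster reasoned that C5 would carry nucleophilic charge and attack C4. It reasoned that the carbonyl and the bromine on C9 would make C4 electrophilic. The forecaster expected O2-C3 to close much later because O2 would become nucleophilic only as charge transfer proceeded. The two methyl groups on C5 were expected to stretch the C4-C5 distance somewhat. The isopropoxy group on C3 should stabilize positive charge there and push the O2-C3 distance out. The forecaster judged that the advanced carbon-carbon bond and the barely started carbon-oxygen bond would balance to a central transition state. The forecaster assumed a bound pre-reaction complex that would add to a barrier counted from it. The forecaster concluded with a figure for the barrier and a figure for each distance.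

Now to the calculation, and to the distances. The saddle point it locates has a single imaginary frequency of 451i cm-1. The optimised structure has C4-C5 at 1.98 Å at the transition state. The forecast of 2.12 Å for C4-C5 came out 0.14 Å too long, which counts as a hit. On the oxygen side we write down O2-C3 at 2.47 Å. The forecast of 2.62 Å for O2-C3 came out 0.15 Å too long, which counts as a hit. For scale, the far end of the path gives C4-C5 at 1.55 Å at the product end of the path and O2-C3 at 1.43 Å.

Next come the electrons between these atoms. The bond orders are of Wiberg's kind, in the IAO basis and the charges are IAO charges, at B3LYP-D3(BJ)/def2-SVP. At the saddle point we find a bond order of 0.50 for C4-C5 at the transition state and a bond order of 0.15 for O2-C3. Set against the whole change, C4-C5 has made 52% of its change in bond order, and O2-C3 has made 16% of its change in bond order. The two forming bonds have made 34% of their change in bond order on average. The blind forecast that the transition state would be central does not hold: the transition state is early.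

Around the ring we can fill in the remaining bonds. The board now carries a bond order of 1.32 for C9-C1 at the transition state and a bond order of 1.35 for C4-C9. Beside them we put a bond order of 1.56 for C1-O2 and a bond order of 1.32 for C5-C3. We look at the motion across the saddle point: of the stretching of the two forming bonds in the imaginary mode, C4-C5 makes up 92%. As for the sequence, along the path C4-C5 changes before O2-C3. Along the path the bonds change in one stage.

Now the energies. Here the level is PBE0-D3(BJ)/def2-SVP//B3LYP-D3(BJ)/def2-SVP in the gas phase, energies are told in electronic energy and a barrier is measured from the complex of the two partners, save where something else is named. The transition state computed for this step is the exo one. We start with the frontier orbitals, where partner B brings the HOMO of partner B at -5.6 eV at B3LYP-D3(BJ)/def2-SVP and partner A brings the LUMO of partner A at -2.4 eV at B3LYP-D3(BJ)/def2-SVP. The gap from the HOMO of partner B to the LUMO of partner A at B3LYP-D3(BJ)/def2-SVP, 3.2 eV, is smaller than the gap from the HOMO of partner A to the LUMO of partner B at B3LYP-D3(BJ)/def2-SVP, 8.4 eV.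

The two ends of the path come next, and between them the calculation places a reaction energy that comes to -37.8 kcal/mol between the minima at the two ends of the path, in electronic energy at PBE0-D3(BJ)/def2-SVP//B3LYP-D3(BJ)/def2-SVP in the gas phase. Then we split the climb into its parts: the 17.2 kcal/mol of electronic energy to distort partner A, the 14.0 kcal/mol of electronic energy to distort partner B and the electronic interaction energy of -24.8 kcal/mol between them add up to the barrier of 6.4 kcal/mol in electronic energy above the separated molecules at B3LYP-D3(BJ)/def2-SVP in the gas phase. The last figure for the board is a barrier of 12.4 kcal/mol above the complex of the two partners, in electronic energy at PBE0-D3(BJ)/def2-SVP//B3LYP-D3(BJ)/def2-SVP in the gas phase. The blind forecast of 17.0 kcal/mol for the barrier in electronic energy above the complex of the two partners at PBE0-D3(BJ)/def2-SVP//B3LYP-D3(BJ)/def2-SVP in the gas phase came out 4.6 kcal/mol too high.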